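Note to self on this case. The forecaster had the structures, the two bonds that change, the level and the medium, and it had no number of the calculation.

The step as drawn: `Cc1cnc(Cn2cnc3c2nc(N)n[c:6]3[Cl:5])c(C)c1[S@@+](C)[O-].n1[n-:7]ccc1>>Cc1cnc(Cn2cnc3c2nc(N)n[c:6]3-[n:7]2cccn2)c(C)c1[S@@+](C)[O-].[Cl-:5]`. In kind, the step is an attack of an anion on a halogen-bearing aromatic carbon. C6 bears Cl5 in the six-membered ring of the fused pair, and that ring also holds two nitrogens and the carbon with the amino group. N7 is the pyrazolide nitrogen with the formal negative charge. C6-N7 forms and C6-Cl5 breaks, and chloride is the second product.

The forecaster reasoned that C6 was strongly activated, since it sat next to a ring nitrogen and was conjugated with the other one. It expected incoming charge to spread onto these nitrogens and the fused five-membered ring. It also expected the amino group across the ring to blunt this somewhat. The forecaster judged chloride a good leaving group and pyrazolide a nucleophile of moderate strength. It assumed that the anion would sit well bound to the substrate before the attack. The forecaster reasoned that the ring and the anion would each give up some delocalization at a cost. From these reasons the forecaster inferred a figure for the barrier.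

For the transition state the forecaster pictured a pyramidalized carbon with both partners partly bonded. It expected C6-N7 to be clearly longer than a normal single bond. It expected C6-Cl5 to be stretched by a concerted departure of chloride.

Now the calculation. Energies and structures come from OrbMol v2, which is a neural network potential. The scale is gas-phase electronic energy, from the two partners' complex, unless said otherwise. GFN2-xTB provided both the charges and the Wiberg bond orders.

The step carries a reaction energy of -27.3 kcal/mol from start to end of the path, with the products together as one complex. For its height, the calculation shows a barrier that comes to 12.6 kcal/mol. The blind forecast of 10.0 kcal/mol for the barrier was 2.6 kcal/mol too low. The path was followed from a single initial conformer.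

Take the nitrogen side next: the optimised structures give a C6-N7 separation of 1.40 Å at the end of the path and a C6-N7 distance of 2.03 Å at the saddle point. The guess of 1.85 Å for C6-N7 proved 0.18 Å too short. Beside that length stands a C6-N7 bond order of 0.36.

On the chlorine side, the saddle point has a C6-Cl5 bond order of 0.93. The geometries give C6-Cl5 measuring 1.73 Å at the start of the path against a C6-Cl5 distance of 1.76 Å at the saddle point. The guess of 2.05 Å for C6-Cl5 ended up 0.29 Å too long. The potential aims to copy ωB97M-V in def2-TZVPD. A shift fitted to DFT on similar steps lowered the energy of the saddle point by three tenths of a kcal/mol.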